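`[CH:7]#[N+:3][NH-:9].c1coc([C:5]#[CH:8])n1>>c1coc(-[c:5]2[cH:7][n:3][nH:9][cH:8]2)n1`

`[CH:7]#[N+:3][NH-:9].Fc1cc(F)cc([C:5]#[CH:8])c1>>Fc1cc(F)cc(-[c:5]2[cH:7][n:3][nH:9][cH:8]2)c1`

The two reactions shown share their class: either one, taken from left to right as drawn, is a 1,3-dipolar cycloaddition of a nitrile imine to an alkyne.

One group is swapped between the two structures: the group on C5, an oxazole ring joined through the carbon between its oxygen and nitrogen in the oxazol-2-yl member, and a benzene ring bearing two fluorines in the 3,5-difluorophenyl member. On the left-hand side of each reaction stand two molecules: the nitrile imine, a three-atom chain C7-N3-N9, and a terminal alkyne, with C5 triple-bonded to C8. On the right-hand side stands one molecule, with a five-membered ring of C5, C7, N3, N9 and C8. The bond changes are the same in both members. C7-C5 and N9-C8 are new bonds. The triple bonds C7-N3 and C5-C8 are gone, and on the right those atoms are joined by ring bonds. The plus charge on N3 and the minus charge on N9 are gone as well. The changed group stands directly on C5, an atom whose bonds change: on an alkyne carbon on the left, on a ring carbon on the right. The two fluorines stand further off, each two ring bonds from the phenyl carbon attached to C5.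

The level B3LYP-D3(BJ)/def2-SVP and electronic energy are common to the four reaction energies; a difference of 1.0 kcal/mol or less is too close to call; above that, the lower reaction energy is the more negative or less positive one; right-hand side less left-hand side, taken between the separate, relaxed molecules of the two sides: that is either member's reaction energy; in the solvent model no structure is relaxed again: reactants and products stand as optimised in the gas phase.

Taken in the gas phase, the reaction energy is -115.3 kcal/mol in the oxazol-2-yl member's case and -110.3 kcal/mol in the 3,5-difluorophenyl member's: the oxazol-2-yl member is lower in reaction energy by 5.0 kcal/mol.

In a conductor-like polarizable continuum model of toluene the reaction energy of the oxazol-2-yl member is -114.6 kcal/mol and that of the 3,5-difluorophenyl member -110.2 kcal/mol; the two differ by 4.4 kcal/mol, with the oxazol-2-yl member the lower.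

The difference, the 3,5-difluorophenyl member's reaction energy less the oxazol-2-yl member's, is itself a reaction energy: that of a formal exchange, the 3,5-difluorophenyl member's reaction run forwards and the oxazol-2-yl member's run backwards.

The shifts from the gas phase to the conductor-like model of toluene are +0.7 kcal/mol (the oxazol-2-yl member) and +0.1 kcal/mol (the 3,5-difluorophenyl member): the difference goes from +5.0 kcal/mol to +4.4 kcal/mol, a change of 0.6 kcal/mol.

From 199 reactions of this class 190 pairs were formed and counted: a reaction energy shifts by 0.8 kcal/mol in the median, a difference by 0.3 kcal/mol (sizes only); eight in ten differences change by 0.7 kcal/mol at most; of 136 pairs with a lower member in the gas phase, that member is still the lower in the conductor-like model of toluene in 126, the other one in none, and the call is too close in 10; this pair is one of the pairs counted for the class.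

If a pair is a new one of this class, the difference in the gas phase is kept as the estimate in the conductor-like model of toluene, with 0.7 kcal/mol either way covering eight cases out of ten; the ranking is kept in 126 of 136 ranked pairs; for a single reaction energy the median shift is 0.8 kcal/mol: at least twice a difference's 0.3 kcal/mol; the accuracy of the continuum model is not what these counts test.

Carried over unchanged, this pair's difference would be off by 0.6 kcal/mol, within the 0.7 kcal/mol allowed; in the gas phase as in the conductor-like model of toluene, the lower reaction energy belongs to the oxazol-2-yl member.

How often such an estimate holds was counted on some computed cases of the class; for further cases it may hold less often.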